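The question: what barrier do two levels of theory give for one rearrangement of a single molecule, where does that step stand among the steps of its class, and what allowance belongs to a next step of that class? As drawn in `C=[C:7]([C:8](C)=O)/[CH:4]=[N:9]/N>>C=[C:7]1[N:9](N)[CH:4]1[C:8](C)=O`, C7 carries a methylene end and the acetyl group, whose carbonyl carbon is C8, and the neighbouring C4 is the imine carbon, with one hydrogen, double bonded to N9, which bears an amino group. A class here gathers steps in which the same bonds change; in this step a carbon-carbon bond forms, a carbon-nitrogen bond forms, a carbon-carbon bond breaks and a carbon-nitrogen double bond becomes a single bond; its fellow members are steps that start from one molecule, from a public data set, recomputed here. Of a structure only the changing bonds, and which of them have an atom in common, decide on membership; 10 non-hydrogen atoms is the largest member's size. The reactant is an open-chain hydrazone and also a methyl ketone. At C8 the bond C8-C7 breaks and the new bond C8-C4 forms, and the acetyl group passes from C7 to C4. At N9 the new bond C7-N9 forms, and C4-N9 drops to a single bond. At the saddle point the reacting atoms C4, C7, C8 and N9 form a ring of four atoms. The product is a methyleneaziridine: its new three-membered ring holds C4, C7 and N9, with C4 now bearing the acetyl group and a hydrogen, C7 the exocyclic methylene end, and N9 the amino group. Gas phase, electronic energies, barriers from the minimum at the reactant end of the path; the geometries come from B3LYP-D3(BJ)/def2-SVP. Between M06-2X/def2-TZVP and ωB97M-V/def2-TZVP this step's barrier moves by +0.3 kcal/mol: from 96.5 kcal/mol to 96.8 kcal/mol. Its class, 101 steps computed alike, has a median of +0.7 kcal/mol for that change, with eight of ten from -1.2 kcal/mol to +2.2 kcal/mol: this step lies inside that span. Here the allowance outweighs the class's median move, +0.7 kcal/mol; the barrier at ωB97M-V/def2-TZVP of a next step computed alike is estimated by its barrier at M06-2X/def2-TZVP with the class's median added, give or take 1.9 kcal/mol: eight of ten or more of the counted steps lay inside. Left as it stands, this step's 96.5 kcal/mol at M06-2X/def2-TZVP lies 0.3 kcal/mol from its barrier at ωB97M-V/def2-TZVP; once the median is added the distance is 0.4 kcal/mol (the sum: 97.2 kcal/mol): within the allowance; for this one step adding the median widens the miss. This step belongs to the 101 steps counted.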